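`COC[C:1]#[N+:8][S-:9].C[C:5](c1c(F)c(F)c(F)c(F)c1F)=[O:2]`

Student: Which bonds have to be made and which broken here, with C1, N8 and S9 on one partner and C5 and O2 on the other?

Tutor: Read the labels off the drawn reaction: `COC[C:1]#[N+:8][S-:9].C[C:5](c1c(F)c(F)c(F)c(F)c1F)=[O:2]>>COC[C:1]1=[N:8][S:9][O:2][C@:5]1(C)c1c(F)c(F)c(F)c(F)c1F`.

The step drawn here, read from left to right, is a 1,3-dipolar cycloaddition of a nitrile sulfide to a carbonyl group. This way round is one of two ways in which these two partners could add; calculation alone does not settle which way such partners take in an experiment.

Two bonds form. C1-C5 joins the nitrile carbon to the carbonyl carbon, and S9-O2 joins the terminal sulfur to the carbonyl oxygen. No atom has to part from a neighbour outright. The answer to the other half of your question lies in two bonds that lose order: C1-N8 goes from a triple bond to a double bond, and C5-O2 drops to a single bond.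

Now the molecules. The left-hand partner is a nitrile sulfide, a chain of three atoms, C1, N8 and S9. C1 carries a methoxymethyl group, a methylene linked through an oxygen to a methyl group. N8 bears a formal positive charge, and S9, at the end of the chain, a formal negative charge. The right-hand partner is a ketone. Its carbonyl carbon C5 carries a methyl group and a pentafluorophenyl ring, a benzene ring with a fluorine on each of its five free positions.

The right-hand side is one neutral molecule with a new five-membered ring. That ring runs C1, N8, S9, O2, C5 and back to C1. C5 now has four different neighbours, namely O2, C1, the methyl group and the fluorinated ring, and the drawing marks it as a stereocentre.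

By reaction energy is meant the difference between the separate, relaxed molecules of the two sides; the energies are electronic, in the gas phase; both levels are run on one set of geometries, from B3LYP-D3(BJ)/def2-SVP. At B3LYP/def2-SVP this step's reaction energy is -3.6 kcal/mol; at B3LYP-D3(BJ)/def2-SVP it is -15.7 kcal/mol: a shift of -12.1 kcal/mol. For this class (67 counted steps), shifts run from -9.4 kcal/mol to -5.6 kcal/mol in eight cases of ten, with a median of -7.3 kcal/mol; this step, not one of those counted, lies under that span. Given a further step of the class, the class's rule gives that step's reaction energy at B3LYP-D3(BJ)/def2-SVP as the one at B3LYP/def2-SVP less 7.3 kcal/mol; 2.1 kcal/mol is the margin (how far that span reaches from its median); such a margin covers the move from one level to the other and says nothing of the error left at the second. On this step: -3.6 kcal/mol less 7.3 kcal/mol gives -10.9 kcal/mol; at B3LYP-D3(BJ)/def2-SVP the calculation gives -15.7 kcal/mol; the difference, 4.8 kcal/mol, is outside the margin; if the 7.3 kcal/mol is left out, the gap comes to 12.1 kcal/mol. With the geometries unchanged, a better level, ωB97M-V/def2-TZVP, gives this step a reaction energy of -25.2 kcal/mol.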